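`[H]/N=[N:1]/[C:2](=C)/[C:8](N)=[N:4]/C`

Which bonds have to be made and broken between N1, C2, C8 and N4? You read them off the reaction as drawn: `[H]/N=[N:1]/[C:2](=C)/[C:8](N)=[N:4]/C>>[H]/N=[N:1]/[N:4](C)[C:8](N)=[C:2]=C`. The class of this step gathers steps that start from one molecule, drawn from a public data set and recomputed alike, in each of which, as here, a nitrogen-nitrogen bond forms, a carbon-nitrogen bond breaks, a carbon-carbon single bond becomes a double bond and a carbon-nitrogen double bond becomes a single bond. The sorting looks at the changing bonds and at which of them share an atom, at nothing beyond in the molecule; the members hold up to 9 non-hydrogen atoms. Start with the reactant, and follow its chain with me. An outer nitrogen carries a hydrogen and is double-bonded to N1. N1 is single-bonded to C2. What does C2 bear? A methylene end, by a double bond, and C8, by a single bond. C8 carries an amino group and a double bond to N4, and N4 carries a methyl group. You have an open chain. Now look at the two ends of the stretch N1, C2, C8, N4. N1-N4 forms, joining them, and C2-N1 breaks. In the same step C8-C2 rises to a double bond and C8-N4 drops to a single bond. What do the reacting atoms make at the saddle point? They form a ring of four atoms. And what is new in the product? You now have three nitrogens in a row, with N4 bearing N1, the methyl group and C8 through single bonds, and C2 stands between two carbon-carbon double bonds, one to C8 and one to the methylene end. Counted from the minimum at the reactant end of the path: electronic energies, gas phase, geometries from B3LYP-D3(BJ)/def2-SVP throughout. 74.3 kcal/mol at B3LYP-D3(BJ)/def2-SVP, 84.0 kcal/mol at ωB97M-V/def2-TZVP: this step's barrier moves by +9.7 kcal/mol between the two. The 67 steps of its class computed alike show +2.0 kcal/mol in the median for that change, eight of ten between -0.9 kcal/mol and +4.8 kcal/mol: this step lies over the upper end of that span. Here the allowance outweighs the class's median move, +2.0 kcal/mol; take the barrier at B3LYP-D3(BJ)/def2-SVP of a next step computed alike and add the median of its class; the barrier at ωB97M-V/def2-TZVP should lie within 2.9 kcal/mol of that: the sum lay that near in eight of ten or more of the steps counted. This step's own barriers, 74.3 kcal/mol at B3LYP-D3(BJ)/def2-SVP and 84.0 kcal/mol at ωB97M-V/def2-TZVP, differ by 9.7 kcal/mol; adding the median gives 76.3 kcal/mol and leaves 7.7 kcal/mol: outside the allowance. This step belongs to the 67 steps counted.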